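Student: I am looking at `CC[C:5]#[N+:4][CH-:3]/[C:2](C)=[N:6]/c1cccc(C#N)c1>>CC[c:5]1[n:4][cH:3][c:2](C)[n:6]1-c1cccc(C#N)c1`, and I cannot see where to begin; how do I walk through this step from the drawing?

Tutor: Begin with one pointed question: how much of the new ring bond exists when the system stands at the transition state? Let us get there slowly, from the structures. The step drawn here, read from left to right, is a ring closure of a C-imidoyl nitrile ylide to an imidazole.

Now read the drawing atom by atom. On the left stands an open chain. C5 carries an ethyl group and is triply bonded to N4, which bears a formal positive charge. N4 is joined to C3, a carbon with one hydrogen and a formal negative charge. C3 is joined to C2, which carries a methyl group and is double-bonded to N6. N6 carries a phenyl ring with a cyano group at the meta position. On the right the chain has closed, and the product is a five-membered ring. One bond in the drawing is new, C5-N6, and none breaks. Its two ends are the carbon with the ethyl group and the nitrogen with the aryl ring.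

That leaves several questions open. How long is C5-N6 at the transition state? What has become of C5-N4, C3-C2 and C2-N6 by then? Does the charge on C5 or N6 shift on the way there? And once we know the shape, how high is the climb, and where does the step end?

Take the geometry. The optimised structure has C5-N6 measuring 2.64 Å at the transition state, and the path ends with C5-N6 measuring 1.39 Å at the product end of the path.

For the bonds themselves, one convention is needed: the bond orders are of Wiberg's kind, in the IAO basis and the charges are IAO charges, at B3LYP-D3(BJ)/def2-SVP. The same saddle point has C5-N6 with a bond order of 0.15 at the transition state, and C5-N6 has made 7% of its change in bond order. Around it, the chain has C5-N4 with a bond order of 2.16, C3-C2 with a bond order of 1.21 and C2-N6 with a bond order of 1.61.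

Now the two ends of the new bond. The open chain has a charge of 0.06 e on C5 at the reactant end of the path and a charge of -0.33 e on N6. The saddle point has a charge of 0.12 e on C5 at the transition state and a charge of -0.34 e on N6.

As for its place along the path, the transition state is early.

What remains is the energy. Unless something else is named, an energy here is an electronic energy at ωB97M-V/def2-TZVP on geometries from B3LYP-D3(BJ)/def2-SVP in the gas phase and a barrier is counted from the minimum at the reactant end of the path. How high is the climb? The calculation finds a barrier that comes to 0.8 kcal/mol in electronic energy above the minimum at the reactant end of the path at ωB97M-V/def2-TZVP//B3LYP-D3(BJ)/def2-SVP in the gas phase. And where does the step end? It ends with a reaction energy that comes to -60.9 kcal/mol in electronic energy between the minima at the two ends of the path at ωB97M-V/def2-TZVP//B3LYP-D3(BJ)/def2-SVP in the gas phase.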